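Across the step `FC(F)(F)c1cc(Cl)c(-n2cc3c(n2)CC[C:6]3=[O:3])c(Cl)c1.[RuH:1]<-1<-2<-3<-4<-56(<-[NH2:4]CC[N]6S(c6ccc(C)cc6)(=O)=O)<-[cH]6[c]5([cH]4[c]3([cH]2[c]16C)C)C>>FC(F)(F)c1cc(Cl)c(-n2cc3c(n2)CC[C@H:6]3[OH:3])c(Cl)c1.[Ru:1]1<-2<-3<-4<-5<-6(<-[c]7(C)[cH]2[c]3([cH]4[c]5([cH]67)C)C)[NH:4]CC[N]1S(=O)(=O)c1ccc(cc1)C`, by the drawing, C6-H1 and O3-H4 form, and Ru1-H1 and N4-H4 break. The step is a transfer of two hydrogens, one from ruthenium and one from nitrogen, to a carbonyl group. The carbonyl group in question joins C6 to O3, and C6 belongs to a cyclopentanone ring fused to a pyrazole, whose ring nitrogen carries a phenyl ring bearing chlorine atoms and a trifluoromethyl group. Behind energies and geometries stands OrbMol v2, a neural network potential. In the starting complex Ru1 carries mesitylene and a tosylated ethylenediamine. On that metal sits the hydride H1, and the amine nitrogen N4 carries the proton H4, while the sulfonamide nitrogen is bonded to Ru1 as well. The end drawing holds an alcohol beside an amido complex of Ru1. At the start and at the end the two drawn molecules form a single complex. The aromatic ring on C6 faces the ring ligand of Ru1, and the opposite arrangement was not computed.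

The forecaster saw the structures, the type of step, the method and a remark on the start, and no number. The forecaster judged the hydride H1 strongly hydridic, with the electron-rich mesitylene ring and the sulfonamide nitrogen both pushing density onto Ru1. It judged C6 a good acceptor, as the electron-poor aryl group on the pyrazole pulled density from the fused ring, although the pyrazole still donated some conjugation into the carbonyl and ring strain counted for little. It reasoned that H4, made acidic by coordination, was already held to O3 in the starting complex, and that this pre-organised minimum lowered the apparent barrier. It counted the contact between the aromatic ring and the mesitylene as favourable through the saddle point, offset in part by crowding. It expected a concerted but asynchronous passage in which the hydride led and the proton followed, perhaps almost without a barrier once the hydride had moved, with H1 roughly midway at the saddle point. It reasoned that a hydrogen-bonded reference kept the electronic barrier small. It pictured the product as an amido fragment holding the alcohol through a hydrogen bond to the amido nitrogen, with metal-nitrogen pi donation and that bond compensating for the lost carbonyl conjugation and leaving the step slightly uphill.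

How far has the hydride gone from metal to carbon? At the saddle point C6-H1 stands at 1.25 Å. On C6-H1 in the transition state the forecaster named 1.50 Å, which is 0.25 Å too long. Ru1-H1 reads 1.91 Å at the saddle point. The guess for Ru1-H1 at the transition state, 1.72 Å, came out 0.19 Å too short. And how far has the proton gone from nitrogen to oxygen? O3-H4 is 1.32 Å in the transition state. N4-H4 comes to 1.18 Å in the transition structure. What frames these transfers? At the transition state O3-C6 comes to 1.32 Å, and Ru1-N4 reads 2.09 Å at the saddle. The angle Ru1-H1-C6 is 150° in the transition state, and the angle N4-H4-O3 is 168° in the transition state. What stage do these lengths describe? The hydride still bridges metal and carbon at the transition state, nearer to carbon, while the proton is on the move. A stop on the way, at an ion pair in which only the hydride has moved, is not ruled out by this method, and it would mean a second saddle point. No bond lengths are given for the start and the end, as too few were checked.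

How much energy does the passage cost, and where does it end? OrbMol v2 aims to copy ωB97M-V/def2-TZVPD; a small network taught at that level on similar steps corrected its electronic energies. Zero-point energy is left out of the electronic energies, while a hydrogen moves in this step. The zero is the first minimum, with gas-phase electronic energy. The step passes over a 21.1 kcal/mol barrier. The barrier counts from a single arrangement and conformer of the partners, and a lower one may exist. The guess of 9.0 kcal/mol for the barrier lay 12.1 kcal/mol too low. The second minimum sits 10.5 kcal/mol above the first. On end minus start the forecaster offered 3.0 kcal/mol, which is 7.5 kcal/mol too low. Just this step of the cycle was computed.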